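`Clc1ccc([C:6]([CH:7]=[C:8]=[O:4])=[O:9])cc1.CO[C:5]#[CH:2]`

O9-C5 and C8-C2 are the two bonds to be made in `Clc1ccc([C:6]([CH:7]=[C:8]=[O:4])=[O:9])cc1.CO[C:5]#[CH:2]>>CO[c:5]1[o:9][c:6](-c2ccc(Cl)cc2)[cH:7][c:8](=[O:4])[cH:2]1`. As drawn, from left to right, this step is a [4+2] cycloaddition of an alpha-oxoketene with an alkyne to a 4H-pyran-4-one. The alpha-oxoketene `[O:4]=[C:8]=[CH:7][C:6](=[O:9])c1ccc(Cl)cc1` is an open chain of reacting atoms: O9 is the carbonyl oxygen on C6, C6 carries a para-chlorophenyl group and is joined to C7, C7 holds one hydrogen and is double-bonded to C8, and C8 is double-bonded to O4. The alkyne `[CH:2]#[C:5]OC` has a triple bond, C5-C2, with a methoxy group on C5 and one hydrogen on C2. The two ends of the alkyne differ, and the drawing says which goes where: O9 bonds to C5, the carbon with the methoxy group, and C8 bonds to C2, the carbon with the hydrogen. The product `CO[c:5]1[cH:2][c:8](=[O:4])[cH:7][c:6](-c2ccc(Cl)cc2)[o:9]1` holds one six-membered ring with a single oxygen in it. Read round from that oxygen, its atoms are O9, C5, C2, C8, C7 and C6, and C8 carries O4 as the ketone oxygen of the ring. No two atoms joined on the left are apart on the right. The rest of the change is in the drawn bond orders. O9-C6 drops to a single bond, C7-C8 drops to a single bond, and C6-C7 rises to a double bond. C5-C2, a triple bond on the left, is a ring double bond on the right. Both levels are run on one set of geometries, from B3LYP-D3(BJ)/def2-SVP; a reaction energy is the difference between the separate, relaxed molecules of the two sides; the energies are electronic, in the gas phase. From B3LYP-D3(BJ)/def2-SVP to ωB97M-V/def2-TZVP this step's reaction energy goes from -75.7 kcal/mol to -70.6 kcal/mol, a shift of +5.1 kcal/mol. Over 277 counted steps of this class, shifts run from +4.5 kcal/mol to +7.2 kcal/mol in eight cases of ten, with a median of +6.0 kcal/mol; among those counted, this step lies inside that span. For a further step in this class, its reaction energy at B3LYP-D3(BJ)/def2-SVP plus 6.0 kcal/mol stands for the one at ωB97M-V/def2-TZVP; 1.5 kcal/mol is the margin (how far that span reaches from its median); what the margin covers is the shift's spread among the counted steps, not the error of either level. Worked on this step, -75.7 kcal/mol plus 6.0 kcal/mol makes -69.7 kcal/mol; the value computed at ωB97M-V/def2-TZVP is -70.6 kcal/mol, 0.9 kcal/mol away, inside the margin.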